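Which bonds change when this open-chain diene closes to a ring, and what does its barrier in two kinds of calculation on one set of geometries say about the step, its class and a next step of that class? As drawn in `C[C:4]([C:3](O)=[C:7](N)N)=[C:2](C)C>>C[C:4]1=[C:3](O)[C:7](N)(N)[C:2]1(C)C`, C7 bears two amino groups, its neighbour C3 bears a hydroxyl group, C4 bears a methyl group and C2 bears two methyl groups. The steps of one class all share one pattern of changing bonds between the same elements; in this step a carbon-carbon bond forms, a carbon-carbon single bond becomes a double bond and two carbon-carbon double bonds become single bonds; the members are steps that start from one molecule, taken from a public data set and computed anew. The sorting looks at the changing bonds and at which of them share an atom, at nothing beyond in the molecule; the members hold up to 10 non-hydrogen atoms.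

The reactant `C[C:2](C)=[C:4](C)[C:3](O)=[C:7](N)N` is a neutral conjugated diene: an open chain of four carbon atoms in the order C2, C4, C3, C7, with the double bonds C4-C2 and C3-C7 joined by the single bond C3-C4. None of these four chain atoms bears a hydrogen. The two chain ends, C2 and C7, are the atoms that meet, and C7-C2 forms as the new bond. C3-C7 drops to a single bond. C4-C2 also drops to a single bond. C3-C4 rises to a double bond. At the saddle point, the reacting atoms form a ring of four atoms. New in the product `C[C:4]1=[C:3](O)[C:7](N)(N)[C:2]1(C)C` is a four-membered carbon ring, a cyclobutene, with its double bond between C3 and C4: C3 now bears the hydroxyl group and C4 the methyl group on that double bond, while the saturated ring atoms C7 and C2 bear the two amino groups and the two methyl groups.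

Gas phase, electronic energies, barriers from the minimum at the reactant end of the path; the geometries come from B3LYP-D3(BJ)/def2-SVP. This step's barrier is 38.4 kcal/mol at B3LYP/def2-SVP and 37.4 kcal/mol at B3LYP-D3(BJ)/def2-SVP: it moves by -1.0 kcal/mol. Over 388 steps of the class, computed alike, that change has a median of -0.5 kcal/mol; its middle eight tenths run from -1.2 kcal/mol to +0.1 kcal/mol: this step lies inside that span. A small median move, -0.5 kcal/mol: the allowance is what to mind; for a next step of this class computed alike, add the class's median to its barrier at B3LYP/def2-SVP and allow 0.7 kcal/mol either way for the barrier at B3LYP-D3(BJ)/def2-SVP: eight of ten or more of the counted steps lay inside. This step's own barriers, 38.4 kcal/mol at B3LYP/def2-SVP and 37.4 kcal/mol at B3LYP-D3(BJ)/def2-SVP, differ by 1.0 kcal/mol; with the median added the sum reads 37.9 kcal/mol and misses by 0.5 kcal/mol: within the allowance. This step is itself among the 388 steps counted.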